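The ring of `CN(C)C(=O)[C:5]1=[C:1](C)[CH2:7][O:9][C:2](=O)[CH2:8]1` has six members, running C5, C1, C7, O9, C2, C8 and back to C5. C5 bears a dimethylamide group, attached through the amide carbonyl carbon, and C1 bears a methyl group. These two substituted carbons are joined by the one carbon-carbon double bond of the ring. C7 is a methylene carbon lying between C1 and the ring oxygen O9. C8 is a methylene carbon lying between C5 and C2. C2 is the carbonyl carbon of a cyclic ester: it holds a carbonyl oxygen outside the ring and O9 inside it. Each of the six ring atoms is a reacting atom, and the dimethylamide and methyl groups sit directly on two of them, on neighbouring carbons.

The step as drawn is `CN(C)C(=O)[C:5]1=[C:1](C)[CH2:7][O:9][C:2](=O)[CH2:8]1>>CN(C)C(=O)[C:5]([C:1](C)=[CH2:7])=[CH2:8].O=[C:2]=[O:9]`.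

As drawn, from left to right, this step is a retro-hetero-Diels-Alder loss of carbon dioxide from a 3,6-dihydro-2-pyranone to a diene.

Two bonds of the ring break: C8-C2 breaks and C7-O9 breaks. These are the two links that tie the C2 and O9 unit to the carbon chain of the ring. That unit departs with the carbonyl oxygen on C2 still attached, as `O=[C:2]=[O:9]`. Within it, O9-C2 rises to a double bond, and the carbonyl bond already present on C2 supplies the other double bond of the small molecule. The four remaining ring atoms stay linked as an open chain of carbons in the sequence C8, C5, C1, C7. That chain is the diene `[CH2:7]=[C:1](C)[C:5](=[CH2:8])C(=O)N(C)C`. Along the chain, C8-C5 rises to a double bond, C1-C7 rises to a double bond, and C5-C1 drops to a single bond. All six ring bonds therefore take part in the change: two break and the other four change their order. In the diene, C7 and C8 are the two methylene ends, each keeping both of its hydrogens. C5 and C1 are the inner carbons. C5 still carries the dimethylamide group and C1 still carries the methyl group, and the bonds to both substituents stay as drawn in the reactant.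

Counted from the minimum at the reactant end of the path, the energies are electronic, at B3LYP-D3(BJ)/def2-SVP in the gas phase; how far a bond has come is measured by the share made of its change in Wiberg bond order from end to end of the path. The step has a barrier of 39.1 kcal/mol and a reaction energy of +1.7 kcal/mol. At the saddle point C8-C2 measures 1.73 Å (bond order 0.66) and C7-O9 measures 2.23 Å (bond order 0.27). There the two breaking bonds have come 52% of their way on the mean; in its class, 409 steps computed alike, the median is 53% and eight of ten lie between 50% and 56%: this step lies inside that span. Cut in two at their median reaction energy, -0.4 kcal/mol, these steps stand so: the half with the lower reaction energies has its saddle points at a median of 53%, the other half at 54%: within a point of each other: in this class the two halves do not part; this step is of the half with the higher reaction energies. Three classes computed alike, in the order of their median reaction energies, each with that median and with the median of how far the bonds have come at its saddle points: a 1,3-dipolar cycloaddition of a nitrile ylide to an alkene, 166 steps: -61.9 kcal/mol, 23%; a transfer of two hydrogens from formic acid to an imine, drawn as one step, 37 steps: -17.3 kcal/mol, 50%; this step's class, 409 steps: -0.4 kcal/mol, 53%. Over the steps of this step's class the bond in C8-C2's place is the further along at the saddle point in 0 of every 100, the one in C7-O9's place in 100; in 0 the two are level or no call can be made; in this step C7-O9 is the further along. A next step of this step's class has 3 points to allow for around the class's median: eight of ten or more of its steps keep within that. At the more reliable ωB97M-V/def2-TZVP the median reaction energy for the 1,3-dipolar cycloaddition of a nitrile ylide to an alkene would be about -70 kcal/mol in place of -61.9 kcal/mol.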